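`CC(C)/[CH:6]=[S+:1]/[O-:8].C[C:7](C(F)F)=[CH2:9]>>CC(C)[C@@H:6]1[S:1][O:8][C@@:7](C)(C(F)F)[CH2:9]1`

`CC(C)/[CH:6]=[S+:1]/[O-:8].CC[C:7](C)=[CH2:9]>>CC[C@@:7]1(C)[O:8][S:1][C@H:6](C(C)C)[CH2:9]1`

As drawn, from left to right, either reaction is a 1,3-dipolar cycloaddition of a sulfine (a thiocarbonyl oxide) to an alkene.

Both the difluoromethyl member and the ethyl member use the same sulfine. C6 carries an isopropyl group and one hydrogen and is double-bonded to S1; S1 has a positive formal charge and holds O8, which has the negative one. The other partner in each member is an alkene with a methylene end, C9, double-bonded to C7, and C7 also holds a methyl group. Two bonds form in both reactions: C6-C9 joins the sulfine carbon to the methylene end, and O8-C7 joins the oxygen to the substituted alkene carbon. C6-S1 drops to a single bond, and C9-C7 drops to a single bond. The one change between the two reactions is the remaining group on C7: difluoromethyl in the difluoromethyl member, ethyl in the ethyl member. That group stands directly on an atom that gains a bond. Each product is a neutral saturated ring of five atoms, running C6, S1, O8, C7, C9, with the isopropyl group on C6 and the methyl group and the changed group on C7.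

For either member a barrier is the height above the separated molecules; the barriers are told at B3LYP-D3(BJ)/def2-SVP, in the gas phase, all of them; which barrier is the lower is said only for gaps over 1.0 kcal/mol; one set of geometries, from B3LYP-D3(BJ)/def2-SVP, serves both kinds of energy, and the harmonic frequencies come from there too; the free energies are for 298.15 K, each molecule taken as an ideal gas at 1 atm; two freely moving molecules have become one body at the saddle point, which trades translation and rotation for vibration, and the free energy counts this trade where the electronic energy does not.

In electronic energy the calculation gives 4.8 kcal/mol for the difluoromethyl member and 6.5 kcal/mol for the ethyl member; the difluoromethyl member's is the lower by 1.7 kcal/mol.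

The difluoromethyl member's barrier stands at 19.4 kcal/mol and the ethyl member's at 20.6 kcal/mol in free energy, a gap of 1.2 kcal/mol with the difluoromethyl member as the lower.

The change from electronic energy to free energy moves the difluoromethyl member's barrier by +14.6 kcal/mol and the ethyl member's by +14.1 kcal/mol: the gap (the ethyl member's barrier less the difluoromethyl member's) goes from +1.7 kcal/mol to +1.2 kcal/mol and so moves by 0.5 kcal/mol.

Over 436 counted pairs, made of 356 reactions of this class, by size, the median move is 14.8 kcal/mol for a barrier and 0.4 kcal/mol for a gap, and eight gaps of ten move by 0.8 kcal/mol or less; the order that is called in electronic energy, in 297 pairs, stands in free energy in 245, is turned round in none and is too close to call in 52; the count holds this pair too.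

For a further pair of this class, the gap in electronic energy carries over to free energy as it is, within 0.8 kcal/mol in eight cases of ten; against a gap's 0.4 kcal/mol, a barrier's own median move is 14.8 kcal/mol: twice as much or more; what is counted is how the change of the kind of energy carries through a pair, not the error of the harmonic treatment.

The gap of this pair moves by 0.5 kcal/mol, which lies within the 0.8 kcal/mol of eight in ten; the difluoromethyl member has the lower barrier in electronic energy and in free energy alike: the order holds.

How often such an estimate holds was counted on some computed cases of the class; for further cases it may hold less often.

A basis as small as def2-SVP describes oxidised sulfur poorly. With the geometries unchanged, a better level, ωB97M-V/def2-TZVP, gives electronic barriers of 16.3 kcal/mol for the difluoromethyl member and 16.9 kcal/mol for the ethyl member. By those values the two barriers are too close to rank. In free energy, by the same corrections as above, they become 30.9 kcal/mol for the difluoromethyl member and 31.0 kcal/mol for the ethyl member, so there the two barriers are too close to rank.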